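The forecaster thought of the silicon as the atom to watch. The step as drawn is `C[SiH:7](C)[O:2]/[CH:5]=[CH:9]\[C:6](c1ccc(Cl)cc1)=[O:4]>>C[SiH:7](C)[O:4]/[C:6](c1ccc(Cl)cc1)=[CH:9]\[CH:5]=[O:2]`. As drawn, from left to right, this step is a 1,5-shift of a silyl group between the two oxygens of a silyl enol ether of a 1,3-dicarbonyl compound.

Read the drawing along the chain. In the reactant, silicon carries two methyl groups and a hydrogen, and it sits on O2. O2 is bonded to C5, C5 is double-bonded to C9, and C9 is joined to C6. C6 carries the chlorophenyl group and the carbonyl oxygen O4. The double bond between C5 and C9 is cis. On the product side, silicon sits on O4. O4-Si7 forms and O2-Si7 breaks. The chain changes with them: C5-O2 rises to a double bond, C6-C9 rises to a double bond, O4-C6 drops to a single bond, and C9-C5 drops to a single bond.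

The forecaster reasoned that the cis double bond would put O2 and O4 on the same side of the chain. It pictured both oxygens reaching the silicon at once. It thought the silicon would become five-coordinate while the chain reorganized. The forecaster assumed that the methyl groups and the hydrogen would leave silicon open to attack by O4. It reasoned that silicon would tolerate the extra bond easily. The forecaster argued that the aryl ketone would make O4 a modest donor, so the barrier should not be very low. A cyclic path should still stay beneath any dissociative route. The forecaster reasoned that the chlorophenyl group would conjugate with the new double bond at C6 and would leave the product slightly more stable than the reactant. From that, the transition state should lie roughly midway. The two silicon-oxygen distances should be close to equal and each stretched beyond a normal single bond. The breaking bond should be marginally shorter than the forming one, since the product side was expected to lie slightly lower.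

Now to the calculation, and to the height of the climb. What follows is free energy (harmonic, 1 atm) at ωB97M-V/def2-TZVP on geometries from B3LYP-D3(BJ)/def2-SVP in the gas phase wherever nothing else is named, with each barrier counted from the reactant at its lowest located minimum. The calculation gives a barrier in free energy (harmonic, 1 atm) above the reactant at its lowest located minimum at ωB97M-V/def2-TZVP//B3LYP-D3(BJ)/def2-SVP in the gas phase that comes to 9.8 kcal/mol. The blind forecast of 22.0 kcal/mol for the barrier in free energy (harmonic, 1 atm) above the reactant at its lowest located minimum at ωB97M-V/def2-TZVP//B3LYP-D3(BJ)/def2-SVP in the gas phase was 12.2 kcal/mol too high. For the overall step, the result is a 1.4 kcal/mol reaction energy in free energy (harmonic, 1 atm) between the separate, relaxed molecules of the two sides at ωB97M-V/def2-TZVP//B3LYP-D3(BJ)/def2-SVP in the gas phase.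

Next come the two bonds to silicon. For the new bond, the optimised path has O4-Si7 at 1.72 Å at the product end of the path and O4-Si7 at 1.94 Å at the transition state. The forecast of 2.02 Å for O4-Si7 was 0.08 Å too long, which counts as a hit. The bond that silicon gives up starts with O2-Si7 at 1.72 Å at the reactant end of the path and reaches O2-Si7 at 1.92 Å at the transition state. The forecast of 1.96 Å for O2-Si7 was 0.04 Å too long, which counts as a hit. O4-Si7 at the transition state, 1.94 Å, and O2-Si7, 1.92 Å, are about the same.

The motion across the saddle carries a single imaginary frequency of 131i cm-1. Of the stretching of the two forming and breaking bonds in the imaginary mode, O4-Si7 makes up 48%, and of the stretching of the two forming and breaking bonds in the imaginary mode, O2-Si7 makes up 52%.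

How far has everything come at that point? Charges are IAO charges and bond orders are Wiberg bond orders in the IAO basis, at B3LYP-D3(BJ)/def2-SVP. The two oxygens share the silicon with an O4-Si7 bond order of 0.45 at the transition state and an O2-Si7 bond order of 0.46. Along the carbon chain there is a C6-C9 bond order of 1.30 and a C9-C5 bond order of 1.41. The two carbon-oxygen bonds show a C5-O2 bond order of 1.42 and an O4-C6 bond order of 1.39. O4-Si7 has covered 61% of the way to its product bond order, and O2-Si7 has covered 36% of the way to its product bond order. On average the two forming and breaking bonds stand at 49% of their change in bond order, with a synchronicity of 0.75 at the transition state. The blind forecast that the transition state would be central holds: this is a central transition state.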